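The bonds to be made and broken can be read off `[CH3:3][OH:6].CC(=O)OC[C:8](C1CC1)=[O:5]>>[CH2:3]=[O:6].CC(=O)OC[C@@H:8](C1CC1)[OH:5]`: H3-C8 and H6-O5 form, while H3-C3 and O6-H6 break. In the alcohol `[CH3:3][OH:6]`, H3 is bonded to C3 and H6 to O6. In the ketone `CC(=O)OC[C:8](=[O:5])C1CC1`, C8 is the carbonyl carbon, bonded to O5, to a three-membered ring and to a methylene carbon that carries the ester oxygen. C3-O6 rises to a double bond and C8-O5 drops to a single bond. As drawn, from left to right, this step is an uncatalysed transfer of two hydrogens from an alcohol to a carbonyl group. The saddle point and the minima on both sides were optimised at B3LYP-D3(BJ)/def2-SVP, and each further level below is a single point on those geometries. How high is the barrier, what is the reaction energy, and by how much do the two numbers differ from one level to the next? The setting, unless another is named: electronic energy, B3LYP-D3(BJ)/def2-SVP, the gas phase, with a barrier measured from the separated molecules. For the step, the calculation gives a barrier of 22.6 kcal/mol above the separated molecules, in electronic energy at B3LYP-D3(BJ)/def2-SVP in the gas phase. The two sides are linked by a 7.2 kcal/mol reaction energy between the separate, relaxed molecules of the two sides, in electronic energy at B3LYP-D3(BJ)/def2-SVP in the gas phase.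

What barrier is found when the dispersion term is taken away? The step then has a barrier of 28.2 kcal/mol above the separated molecules, in electronic energy at B3LYP/def2-SVP//B3LYP-D3(BJ)/def2-SVP in the gas phase. At B3LYP-D3(BJ)/def2-SVP, in electronic energy, the D3(BJ) dispersion term lowers the barrier, counted from the separated molecules, by 5.6 kcal/mol. On the same geometries, the two sides are linked by an 8.5 kcal/mol reaction energy between the separate, relaxed molecules of the two sides, in electronic energy at B3LYP/def2-SVP//B3LYP-D3(BJ)/def2-SVP in the gas phase.

The dispersion term now returns, and the basis set is exchanged. What barrier belongs to that combination? Here the step has a barrier of 26.7 kcal/mol above the separated molecules, in electronic energy at B3LYP-D3(BJ)/6-31G(d)//B3LYP-D3(BJ)/def2-SVP in the gas phase. In electronic energy in the gas phase, the change from B3LYP-D3(BJ)/def2-SVP to B3LYP-D3(BJ)/6-31G(d)//B3LYP-D3(BJ)/def2-SVP raises the barrier, counted from the separated molecules, by 4.1 kcal/mol. For the two sides, the same geometries supply an 8.5 kcal/mol reaction energy between the separate, relaxed molecules of the two sides, in electronic energy at B3LYP-D3(BJ)/6-31G(d)//B3LYP-D3(BJ)/def2-SVP in the gas phase.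

Another density functional then takes over, on the basis set of the geometry's own level. How high is the barrier there? The computed value is a barrier of 20.7 kcal/mol above the separated molecules, in electronic energy at PBE0-D3(BJ)/def2-SVP//B3LYP-D3(BJ)/def2-SVP in the gas phase. In electronic energy in the gas phase, the change from B3LYP-D3(BJ)/def2-SVP to PBE0-D3(BJ)/def2-SVP//B3LYP-D3(BJ)/def2-SVP lowers the barrier, counted from the separated molecules, by 1.9 kcal/mol. The step also comes with a 7.7 kcal/mol reaction energy between the separate, relaxed molecules of the two sides, in electronic energy at PBE0-D3(BJ)/def2-SVP//B3LYP-D3(BJ)/def2-SVP in the gas phase.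

The final level in the series brings another functional and another basis set at once. What do the same geometries give there? On those geometries, the step has a barrier of 32.7 kcal/mol above the separated molecules, in electronic energy at ωB97M-V/def2-TZVP//B3LYP-D3(BJ)/def2-SVP in the gas phase. In electronic energy in the gas phase, the change from B3LYP-D3(BJ)/def2-SVP to ωB97M-V/def2-TZVP//B3LYP-D3(BJ)/def2-SVP raises the barrier, counted from the separated molecules, by 10.1 kcal/mol. For the two sides, the calculation finds an 8.6 kcal/mol reaction energy between the separate, relaxed molecules of the two sides, in electronic energy at ωB97M-V/def2-TZVP//B3LYP-D3(BJ)/def2-SVP in the gas phase.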